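On the board we have `COc1cccc([C:1]2=[CH:4][C:5](=O)[C@@H:6]2C)c1>>COc1cccc(/[C:1]([CH:4]=[C:5]=O)=[CH:6]/C)c1`. The ring of the reactant has four atoms. Let us go around it. C1 carries the aryl ring with its methoxy group at the meta position. C4 carries one hydrogen, C5 is the carbonyl carbon with its oxygen, and C6 carries a methyl group and one hydrogen. The step drawn here, read from left to right, is an electrocyclic ring opening of a cyclobutenone to a vinylketene.

Now we lay the two sides next to each other and look for what has to change. One bond breaks: C5-C6. Around it the drawing rearranges. C5-C4 rises to a double bond, C1-C6 rises to a double bond, and C4-C1 drops to a single bond. That leaves us with several open questions. How long is C5-C6 at the saddle point? How do the other bonds stand at that moment? Does charge shift between the two atoms that part? And how high is the climb?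

Let us take the distance. The saddle point has a single imaginary frequency of 557i cm-1. The path opens with a C5-C6 distance of 1.57 Å at the reactant end of the path and reaches a C5-C6 distance of 2.12 Å at the transition state.

By bond order is meant the Wiberg bond order in the IAO basis, by charge the IAO charge, at B3LYP-D3(BJ)/def2-SVP. How far has the breaking bond come? We find a bond order of 0.41 for C5-C6 at the transition state, and C5-C6 stands at 59% of its change in bond order. Around the ring, the calculation has a bond order of 1.37 for C5-C4, a bond order of 1.30 for C1-C6 and a bond order of 1.32 for C4-C1.

What about the two atoms that part? They begin as C5 with a charge of 0.37 e at the reactant end of the path and C6 with a charge of -0.15 e. Next come C5 with a charge of 0.40 e at the transition state and C6 with a charge of -0.21 e.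

Where does this saddle point lie between the two ends? The transition state is central. Along the path the bonds change in one stage.

Now for the energies. The setting, unless another is named: electronic energy, ωB97M-V/def2-TZVP//B3LYP-D3(BJ)/def2-SVP, the gas phase; a barrier is measured from the reactant at its lowest located minimum. In the calculation, one set of structures, the saddle point and the minima on both sides as optimised at B3LYP-D3(BJ)/def2-SVP, gives a barrier in electronic energy above the reactant at its lowest located minimum in the gas phase of 28.9 kcal/mol at B3LYP-D3(BJ)/def2-SVP, 29.5 kcal/mol at B3LYP/6-31G(d), 29.0 kcal/mol at B3LYP-D3(BJ)/6-31G(d), 30.5 kcal/mol at PBE0-D3(BJ)/def2-TZVP and 31.8 kcal/mol at ωB97M-V/def2-TZVP. What happens once we surround the molecule with a continuum? The barrier, counted from the reactant at its lowest located minimum, rises by 1.3 kcal/mol on the way from the gas phase into the SMD (solvation model based on density) continuum model of toluene, at B3LYP-D3(BJ)/def2-SVP, in electronic energy, and the barrier, counted from the reactant at its lowest located minimum, rises by 2.2 kcal/mol on the way from the gas phase into the SMD (solvation model based on density) continuum model of acetonitrile, at B3LYP-D3(BJ)/def2-SVP, in electronic energy.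

And where does the step end? The computed step closes with a reaction energy in electronic energy between the reactant and the product, each at its lowest located minimum at ωB97M-V/def2-TZVP//B3LYP-D3(BJ)/def2-SVP in the gas phase that comes to 1.7 kcal/mol.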